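`O=[C:5]1[CH2:1][C@@:3](c2cc(F)cc(F)c2)(C(F)(F)F)[O:7]1`

C1-C5 and C3-O7 are the bonds to look at on this drawing: `O=[C:5]1[CH2:1][C@@:3](c2cc(F)cc(F)c2)(C(F)(F)F)[O:7]1>>O=[C:5]=[O:7].Fc1cc(F)cc([C:3](C(F)(F)F)=[CH2:1])c1`. The starting material is a single molecule, a cyclic ester with four atoms in its ring, and no second reagent goes in. Reading round that ring, the carbonyl carbon C5 is joined to C1, C1 to C3, C3 to O7, and O7 back to C5. C5 carries the one oxygen outside the ring, as its carbonyl oxygen. C1 is a plain methylene with two hydrogens on it. C3 has no hydrogen and is a stereocentre as drawn. It carries a trifluoromethyl group and a phenyl ring with two fluorines, both meta to the ring carbon attached to C3. The one molecule comes apart into two, with the ring cut on two opposite sides: C1-C5 breaks and C3-O7 breaks. O7-C5 rises to a double bond, and C5 now bears just its two oxygens, as carbon dioxide. C1-C3 rises to a double bond, with C1 as the methylene end of a new alkene and C3 as its substituted end.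

The numbers of 33 reactions of our own computing, each, as drawn, a loss of carbon dioxide from a beta-lactone ([2+2] cycloreversion to an alkene), stand together on a card (a summary in numbers, counted over reactions of one class) of this reaction's class; without exception they start from a 4,4-disubstituted, 3-substituted, 4-substituted or 3,3,4-trisubstituted beta-lactone. All energies here are electronic, at ωB97M-V/def2-TZVP//B3LYP-D3(BJ)/def2-SVP in the gas phase, and a barrier is measured from the minimum at the reactant end of the path. On the card the middle eight tenths of the barriers run from 34.9 kcal/mol to 47.1 kcal/mol, around a median of 41.7 kcal/mol. The card's test on itself: each member is left out in turn and given the median of the others; the mean absolute error is 3.9 kcal/mol, and 21% of the estimates lie within two kcal/mol. Estimated from the other members alone, this reaction's barrier is 41.4 kcal/mol. For this reaction the calculation gives a barrier of 47.4 kcal/mol. This barrier lies over the upper end of the span in which eight of ten of the card's barriers lie. The estimate came out 6.0 kcal/mol too low, a miss larger than the card's mean error of 3.9 kcal/mol. At the saddle point, C1-C5 spans 1.68 Å to 1.75 Å over the card's middle eight tenths, is estimated at 1.73 Å and calculated at 1.74 Å; C3-O7 spans 2.19 Å to 2.30 Å over the card's middle eight tenths, is estimated at 2.23 Å and calculated at 2.21 Å.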